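Notes to self on the fragmentation of `CC(C)(C=O)CN`, labelled `C[C:9](C)([CH:4]=O)[CH2:3][NH2:7]`.

Start with what sits where. C9 is a quaternary carbon. It carries two methyl groups, the aldehyde carbon C4 and the methylene carbon C3. C3 in turn carries the amino nitrogen N7. So N7 and C4 are three bonds away from each other through C9 and C3, and the four atoms C9, C4, N7 and C3 can make a loop. The products are `[CH2:3]=[C:9](C)C` and `[NH2:7][CH:4]=O`. To get there, N7-C4 forms, C9-C4 breaks, C3-N7 breaks, and C9-C3 rises to a double bond. No hydrogen changes its place. At the transition state the reacting atoms form a ring of four atoms.

What would one say from the drawing alone? The forecaster reasoned that the lone pair on the amino nitrogen would go for the aldehyde carbon, so that the new bond should run ahead of the loss of the carbon-carbon bond. It thought that the two methyl groups would steady positive character on the quaternary carbon once that bond lengthens, and that the two breaking bonds should come afterwards. From this the forecaster concluded that there would be a single transition state but a path in two stages, ring closure and then fragmentation. The forecaster judged that the transition state would lie midway along the bond changes. For the height, the forecaster argued that a four-membered arrangement with no proton relay should cost a lot, while the two stable products should keep the cost from being extreme.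

Now the calculation. Two conventions to fix: by bond order is meant the Wiberg bond order in the IAO basis, and what follows is electronic energy at B3LYP-D3(BJ)/def2-SVP in the gas phase wherever nothing else is named, with each barrier counted from the minimum at the reactant end of the path.

Where do the atoms stand at the start of the stretch, in particular the nitrogen relative to the aldehyde carbon? In the calculation, at 2% of the stretch of the path in which the bonds change the electronic energy at B3LYP-D3(BJ)/def2-SVP in the gas phase is 10.6 kcal/mol above the minimum at the reactant end of the path, with N7-C4 at 2.19 Å (bond order 0.15), C9-C4 at 1.56 Å (0.92), C3-N7 at 1.47 Å (1.01).

Next thing to look for is the top. The computed path has a barrier in electronic energy above the minimum at the reactant end of the path at B3LYP-D3(BJ)/def2-SVP in the gas phase that comes to 57.8 kcal/mol. A single point on the same geometry gives a barrier in electronic energy above the minimum at the reactant end of the path at ωB97M-V/def2-TZVP//B3LYP-D3(BJ)/def2-SVP in the gas phase that comes to 62.6 kcal/mol. On the height, the blind forecast of 52.0 kcal/mol for the barrier in electronic energy above the minimum at the reactant end of the path at B3LYP-D3(BJ)/def2-SVP in the gas phase came out 5.8 kcal/mol too low.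

How are the bond changes spread along the stretch? For the new bond, N7-C4 reaches half of its change at 38% of the stretch of the path in which the bonds change. For the carbon-carbon bond, C9-C4 reaches half of its change at 57% of that stretch. Concerning the sequence, the blind forecast that N7-C4 would change before C9-C4 along the path holds: along the path C9-C4 lags behind N7-C4. The forecast that the path would run in two stages does not hold: the path runs in one stage.

Where is the top relative to all this? The transition state comes at 57% of the stretch of the path in which the bonds change. As to its position, the blind forecast that the transition state would be central holds: judged by how far the bond changes have come, the transition state is central.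

Last, a look past the top, at what remains of the two bonds that tie the alkene part to the amide part: at 74% of the stretch of the path in which the bonds change the electronic energy at B3LYP-D3(BJ)/def2-SVP in the gas phase is 45.1 kcal/mol above the minimum at the reactant end of the path, with N7-C4 at 1.47 Å (bond order 0.95), C9-C4 at 2.17 Å (0.17), C3-N7 at 2.19 Å (0.12).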